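`Cc1cccc[n:5]1.C1C[CH:2]([Cl:4])C1`

Start with what sits around the two atoms that react. In the pyridine ring, N5 has a carbon bearing a methyl group right beside it on one side, and a ring carbon with only a hydrogen on the other. The second molecule is a cyclobutane, a ring of four carbons with one chlorine on it. That chlorine is Cl4 and the carbon carrying it is C2, which has two ring carbons and one hydrogen besides. As drawn, the step reads `Cc1cccc[n:5]1.C1C[CH:2]([Cl:4])C1>>Cc1cccc[n+:5]1[CH:2]1CCC1.[Cl-:4]`. Reading across, N5-C2 forms and C2-Cl4 breaks, and two neutral molecules become a cation and a chloride anion.

The step drawn here, read from left to right, is a Menshutkin-type alkylation of an azine at nitrogen by an alkyl halide.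

From the structures one would expect N5 to attack C2 from the side opposite Cl4. The forecaster reasoned that a secondary carbon would make this approach harder than a primary one. It reasoned that the small ring would resist the wider angle needed at that carbon. The forecaster thought that the methyl group beside N5 would get in the way of the incoming carbon. It judged that chloride would leave less readily than bromide or iodide. The forecaster concluded that the barrier would stand well above that of a simple methyl transfer to pyridine.

The forecaster reasoned that the new N5-C2 bond and the solvation of the ions would pay for the lost C2-Cl4 bond. It thought that the product cation would get no special stabilisation from its methyl group. The forecaster expected the two ends of the step to lie close together, with the product end very slightly above.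

A chemist asking how high this barrier is can get several honest answers from one and the same saddle point. The reference for what comes next: the level is ωB97M-V/def2-TZVP//B3LYP-D3(BJ)/ma-def2-SVP (with p functions on hydrogen) in a conductor-like polarizable continuum model of acetonitrile and the energies are given in electronic energy, unless something else is named; a barrier is counted from the complex of the two partners; the geometries were optimised in that medium too. On that footing the calculation arrives at a barrier of 28.9 kcal/mol in electronic energy above the complex of the two partners at ωB97M-V/def2-TZVP//B3LYP-D3(BJ)/ma-def2-SVP (with p functions on hydrogen) in a conductor-like polarizable continuum model of acetonitrile. The blind forecast of 31.0 kcal/mol for the barrier in electronic energy above the complex of the two partners at ωB97M-V/def2-TZVP//B3LYP-D3(BJ)/ma-def2-SVP (with p functions on hydrogen) in a conductor-like polarizable continuum model of acetonitrile lies 2.1 kcal/mol over the calculated value.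

Now take the same saddle point through the other kinds of energy. With the zero-point energy included, the step shows a barrier of 28.0 kcal/mol in electronic energy with zero-point energy above the complex of the two partners at ωB97M-V/def2-TZVP//B3LYP-D3(BJ)/ma-def2-SVP (with p functions on hydrogen) in a conductor-like polarizable continuum model of acetonitrile. The enthalpy of activation is the heat content of the saddle point minus that of the starting complex, with vibrational and thermal energy counted in at constant pressure. For this quantity the calculation has a barrier of 27.6 kcal/mol in enthalpy above the complex of the two partners at ωB97M-V/def2-TZVP//B3LYP-D3(BJ)/ma-def2-SVP (with p functions on hydrogen) in a conductor-like polarizable continuum model of acetonitrile. Free energy comes next, with a barrier of 29.8 kcal/mol in free energy (harmonic, 1 atm) above the complex of the two partners at ωB97M-V/def2-TZVP//B3LYP-D3(BJ)/ma-def2-SVP (with p functions on hydrogen) in a conductor-like polarizable continuum model of acetonitrile. A switch of standard state gives a barrier of 29.8 kcal/mol in free energy (harmonic, 1 M) above the complex of the two partners at ωB97M-V/def2-TZVP//B3LYP-D3(BJ)/ma-def2-SVP (with p functions on hydrogen) in a conductor-like polarizable continuum model of acetonitrile. A different handling of the low modes leaves a barrier of 28.7 kcal/mol in free energy (low modes after Grimme, 1 atm) above the complex of the two partners at ωB97M-V/def2-TZVP//B3LYP-D3(BJ)/ma-def2-SVP (with p functions on hydrogen) in a conductor-like polarizable continuum model of acetonitrile. The same switch of standard state on that treatment gives a barrier of 28.7 kcal/mol in free energy (low modes after Grimme, 1 M) above the complex of the two partners at ωB97M-V/def2-TZVP//B3LYP-D3(BJ)/ma-def2-SVP (with p functions on hydrogen) in a conductor-like polarizable continuum model of acetonitrile.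

Next, keep the structures fixed and change the method. With the saddle point and the minima on both sides kept as optimised at B3LYP-D3(BJ)/ma-def2-SVP (with p functions on hydrogen), the barrier in electronic energy above the complex of the two partners in a conductor-like polarizable continuum model of acetonitrile comes to 21.5 kcal/mol at B3LYP-D3(BJ)/ma-def2-SVP (with p functions on hydrogen), 24.4 kcal/mol at B3LYP-D3(BJ)/def2-TZVP, 29.5 kcal/mol at M06-2X/def2-TZVP and 28.9 kcal/mol at ωB97M-V/def2-TZVP.

The surrounding medium is the last thing on the barrier to go through. Going from the gas phase to a conductor-like polarizable continuum model of dichloromethane at B3LYP-D3(BJ)/ma-def2-SVP (with p functions on hydrogen), both on the geometries optimised in a conductor-like polarizable continuum model of acetonitrile, in electronic energy, lowers the barrier, counted from the complex of the two partners, by 9.3 kcal/mol. Going from the gas phase to a conductor-like polarizable continuum model of acetonitrile at B3LYP-D3(BJ)/ma-def2-SVP (with p functions on hydrogen), both on the geometries optimised in a conductor-like polarizable continuum model of acetonitrile, in electronic energy, lowers the barrier, counted from the complex of the two partners, by 10.5 kcal/mol. Going from the gas phase to a conductor-like polarizable continuum model of water at B3LYP-D3(BJ)/ma-def2-SVP (with p functions on hydrogen), both on the geometries optimised in a conductor-like polarizable continuum model of acetonitrile, in electronic energy, lowers the barrier, counted from the complex of the two partners, by 10.7 kcal/mol.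

That leaves where the step leads. The path closes with a reaction energy of -18.7 kcal/mol in electronic energy between the minima at the two ends of the path at B3LYP-D3(BJ)/ma-def2-SVP (with p functions on hydrogen) in a conductor-like polarizable continuum model of acetonitrile. The calculation also reaches a reaction energy of -11.0 kcal/mol in electronic energy between the minima at the two ends of the path at ωB97M-V/def2-TZVP//B3LYP-D3(BJ)/ma-def2-SVP (with p functions on hydrogen) in a conductor-like polarizable continuum model of acetonitrile. The blind forecast of 1.0 kcal/mol for the reaction energy in electronic energy between the minima at the two ends of the path at ωB97M-V/def2-TZVP//B3LYP-D3(BJ)/ma-def2-SVP (with p functions on hydrogen) in a conductor-like polarizable continuum model of acetonitrile lies 12.0 kcal/mol over the calculated value.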